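What exactly changes when this ketene meets this aldehyde, and what margin goes with the number for such a step?

Let us start from the step as drawn: `O=[C:9]=[CH:7]F.N#Cc1cccc([CH:3]=[O:5])c1>>N#Cc1cccc([C@H:3]2[C@@H:7](F)[C:9](=O)[O:5]2)c1`. On the left, `O=[C:9]=[CH:7]F` is a ketene: C9 carries a terminal oxygen and is doubly bonded to C7, and C7 bears one fluorine and one hydrogen. Its partner `N#Cc1cccc([CH:3]=[O:5])c1` is an aldehyde on a benzene ring: C3 bears one hydrogen and that ring and is doubly bonded to O5, and a cyano group stands on the ring, meta to C3. On the right stands `N#Cc1cccc([C@@H]2OC(=O)[C@@H]2F)c1`, one molecule built from both.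

The step drawn here, read from left to right, is a [2+2] cycloaddition of a ketene with a carbonyl compound to a beta-lactone.

The product holds a four-membered ring. Its ring is built from C3, C7, C9 and O5, with the terminal oxygen of C9 outside the ring. Two bonds are new: C7-C3 forms between the two carbons, and C9-O5 forms between the ketene's carbonyl carbon and the aldehyde's oxygen. No bond is lost outright: C7-C9 drops to a single bond, and C3-O5 drops to a single bond. The drawing fixes the configuration at C3 and at C7.

A reaction energy is the difference between the separate, relaxed molecules of the two sides; the geometries come from B3LYP-D3(BJ)/def2-SVP and stay the same at both levels; the comparison is of electronic energies in the gas phase. The reaction energy of this step is -39.8 kcal/mol at B3LYP-D3(BJ)/def2-SVP, -33.8 kcal/mol at B3LYP-D3(BJ)/def2-TZVP; the shift is +6.0 kcal/mol. Over 383 counted steps of this class, the median shift is +6.3 kcal/mol, with eight of ten between +5.4 kcal/mol and +7.4 kcal/mol; this step, one of those counted, lies inside that span. On a further step of the class, the estimate of the reaction energy at B3LYP-D3(BJ)/def2-TZVP is the value at B3LYP-D3(BJ)/def2-SVP plus 6.3 kcal/mol, with a margin of 1.1 kcal/mol (how far the span above reaches from its median); that margin is on the change of level alone. This step by the rule: -39.8 kcal/mol plus 6.3 kcal/mol comes to -33.5 kcal/mol; the calculation at B3LYP-D3(BJ)/def2-TZVP has -33.8 kcal/mol; 0.3 kcal/mol apart, inside the margin. This step's reaction energy is better taken from ωB97M-V/def2-TZVP, which on the same geometries gives -41.3 kcal/mol.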